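`O=[S@:6](C1CCCC1)[O:5][CH2:3][C:4]#[CH:8]`

You have two bonds to deal with here: C8-S6, which has to be made, and C3-O5, which has to be broken. Find them in the reaction as drawn: `O=[S@:6](C1CCCC1)[O:5][CH2:3][C:4]#[CH:8]>>O=[S@@:6](C1CCCC1)([CH:8]=[C:4]=[CH2:3])=[O:5]`. As drawn, from left to right, this step is a [2,3] rearrangement of a propargyl sulfinate to an allenyl sulfone. What do you start from? In `[CH:8]#[C:4][CH2:3][O:5][S@:6](=O)C1CCCC1`, S6 carries three neighbours: an unlabelled oxygen joined by a double bond, a cyclopentyl group and O5. O5 links S6 to C3, a methylene carbon, and C3 is joined to C4. C4 is tied by a triple bond to C8, the alkyne end, which bears one hydrogen. And where do you arrive? In `[CH2:3]=[C:4]=[CH:8][S:6](=O)(=[O:5])C1CCCC1`, S6 has four neighbours: the unlabelled oxygen, O5, the cyclopentyl group and C8. C3-O5 breaks, and C8-S6 forms. O5-S6 rises to a double bond, and C4-C3 rises to a double bond. C8-C4, triple in the reactant, is double in the product, and C8, C4 and C3 make up the allene, with C3 as its methylene end. What shape do the reacting atoms take at the saddle point? They form a ring of five atoms. Barriers are heights above the reactant at its lowest located minimum; nothing was optimised in a solvent model: the gas-phase geometries are kept, and the energy in such a model is computed on them as they are; the level is B3LYP-D3(BJ)/def2-SVP throughout, and the kind of energy is electronic. The barrier of this step is 33.7 kcal/mol in the gas phase, 30.1 kcal/mol in a conductor-like polarizable continuum model of acetonitrile, and the shift is -3.6 kcal/mol. Looking at all 79 counted steps of this class, this change of medium moves the barrier by -1.9 kcal/mol in the median; -3.1 kcal/mol to -1.3 kcal/mol covers eight of ten steps; this step is one of the counted; it lies below that span. As for a further step of this class, the estimate of the barrier in the conductor-like model of acetonitrile is the value in the gas phase less 1.9 kcal/mol, in most cases within 1.2 kcal/mol, the span's greatest distance from the median; the margin takes up the spread of the shift: how near a continuum model comes to a real solvent is another matter; more than half of the median shift is margin here (1.2 kcal/mol of 1.9 kcal/mol): the direction carries to a further step, the size much less so. Taking this step as the case, 33.7 kcal/mol less 1.9 kcal/mol is 31.8 kcal/mol, beside 30.1 kcal/mol computed in the conductor-like model of acetonitrile; the gap, 1.7 kcal/mol, lies outside the margin; had nothing been taken off, 3.6 kcal/mol would lie between the two.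

How often such an estimate holds was counted on some computed cases of the class; for further cases it may hold less often.

The def2-SVP basis is too small for the bonds of oxidised sulfur. This step's gas-phase barrier is better taken from ωB97M-V/def2-TZVP, which on the same geometries gives 27.3 kcal/mol.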